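`CO/[CH:5]=[CH:8]/[CH:1]=[O:4].Clc1ccc([CH:2]=[CH2:6])cc1`

The bonds change in a ring of six atoms at the saddle point: O4, C1, C8 and C5 come from one molecule, C2 and C6 from the other. The reaction as drawn is `CO/[CH:5]=[CH:8]/[CH:1]=[O:4].Clc1ccc([CH:2]=[CH2:6])cc1>>CO[C@@H:5]1[CH:8]=[CH:1][O:4][CH2:6][C@@H:2]1c1ccc(Cl)cc1`.

As drawn, from left to right, this step is a hetero-Diels-Alder reaction of a heterodiene with an alkene.

In `CO/[CH:5]=[CH:8]/[CH:1]=[O:4]` the chain runs from the carbonyl oxygen O4 through C1 and C8 to C5, and C5 carries the methoxy group. In `[CH2:6]=[CH:2]c1ccc(Cl)cc1` the alkene carbon C2 carries the chlorophenyl group, while C6 is its methylene end. Two bonds form: C5-C2 and O4-C6. Within the old chain, C8-C1 rises to a double bond, while C5-C8 and C1-O4 each drop to a single bond. C2-C6 also drops to a single bond. The product is a ring that contains O4, with the methoxy group and the chlorophenyl group on the neighbouring carbons C5 and C2. The transition state is endo.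

The saddle point and the minima on both sides were optimised at B3LYP-D3(BJ)/def2-SVP in the gas phase, and every other level is a single point on those geometries. How high is the barrier at the level that found them? What does each of the other levels give on the same structures, and how far does each value stand from the first?

Unless the sentence names something else, read every energy as electronic energy at B3LYP-D3(BJ)/def2-SVP in the gas phase and every barrier as measured from the separated molecules. The geometry's own level gives a 19.4 kcal/mol barrier at B3LYP-D3(BJ)/def2-SVP in the gas phase, in electronic energy, above the separated molecules. Its companion level, with the dispersion term taken away, yields a 30.7 kcal/mol barrier at B3LYP/def2-SVP//B3LYP-D3(BJ)/def2-SVP in the gas phase, in electronic energy, above the separated molecules. A second functional then comes in two basis sets, and the first of them yields a 20.3 kcal/mol barrier at M06-2X/6-31G(d)//B3LYP-D3(BJ)/def2-SVP in the gas phase, in electronic energy, above the separated molecules. The other basis set of that pair brings a 22.7 kcal/mol barrier at M06-2X/6-311+G(d,p)//B3LYP-D3(BJ)/def2-SVP in the gas phase, in electronic energy, above the separated molecules. A third functional, on a basis set of its own, yields a 27.0 kcal/mol barrier at ωB97X-D/def2-TZVP//B3LYP-D3(BJ)/def2-SVP in the gas phase, in electronic energy, above the separated molecules.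

What separates the two sides of the step at each level? The geometry's own level assigns a reaction energy of -20.0 kcal/mol at B3LYP-D3(BJ)/def2-SVP in the gas phase, in electronic energy, between the separate, relaxed molecules of the two sides. Its companion level assigns a reaction energy of -12.0 kcal/mol at B3LYP/def2-SVP//B3LYP-D3(BJ)/def2-SVP in the gas phase, in electronic energy, between the separate, relaxed molecules of the two sides. For the second functional, the first basis set brings a reaction energy of -27.0 kcal/mol at M06-2X/6-31G(d)//B3LYP-D3(BJ)/def2-SVP in the gas phase, in electronic energy, between the separate, relaxed molecules of the two sides. The other basis set brings a reaction energy of -22.9 kcal/mol at M06-2X/6-311+G(d,p)//B3LYP-D3(BJ)/def2-SVP in the gas phase, in electronic energy, between the separate, relaxed molecules of the two sides. The third functional closes this series with a reaction energy of -19.2 kcal/mol at ωB97X-D/def2-TZVP//B3LYP-D3(BJ)/def2-SVP in the gas phase, in electronic energy, between the separate, relaxed molecules of the two sides.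

Now the barriers again, each level taken against the level of the geometry. At B3LYP-D3(BJ)/def2-SVP, in electronic energy, the D3(BJ) dispersion term lowers the barrier, counted from the separated molecules, by 11.3 kcal/mol. For the second functional in its first basis set, set against B3LYP-D3(BJ)/def2-SVP, M06-2X/6-31G(d)//B3LYP-D3(BJ)/def2-SVP moves the barrier, counted from the separated molecules, by 0.9 kcal/mol: the two values count as about the same; both barriers are in electronic energy in the gas phase. In the other basis set of that pair, set against B3LYP-D3(BJ)/def2-SVP, M06-2X/6-311+G(d,p)//B3LYP-D3(BJ)/def2-SVP raises the barrier, counted from the separated molecules, by 3.3 kcal/mol; both barriers are in electronic energy in the gas phase. Finally, for the third functional, set against B3LYP-D3(BJ)/def2-SVP, ωB97X-D/def2-TZVP//B3LYP-D3(BJ)/def2-SVP raises the barrier, counted from the separated molecules, by 7.6 kcal/mol; both barriers are in electronic energy in the gas phase.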